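In `C/[CH:8]=[C:1](/C)N.[H]/N=[CH:9]\[O:6]C>>[H]/N=[CH:9]\[C:1](C)(N)[CH:8](C)[O:6]C` the bonds to be made are C9-C1 and O6-C8, and the bond to be broken is C9-O6. Sorted by what happens to the bonds, this step stands with steps that start from two molecules, from a public data set, recomputed alike, in which likewise a carbon-carbon bond forms, a carbon-oxygen bond forms, a carbon-oxygen bond breaks and a carbon-carbon double bond becomes a single bond. The sorting looks at the changing bonds and at which of them share an atom, at nothing beyond in the molecules; the members hold up to 10 non-hydrogen atoms. One molecule, `C/[CH:8]=[C:1](/C)N`, is an enamine whose double bond joins C1 and C8. C1 carries a methyl group and an amino group; C8 carries a hydrogen and a methyl group. The other molecule, `[H]/N=[CH:9]\[O:6]C`, is a methyl imidate of formic acid. Its C9 carries a hydrogen, O6 and a double bond to a nitrogen with one hydrogen, and O6 carries a methyl group. Across the carbon-carbon double bond, C1 takes C9 and C8 takes O6; C1-C8 drops to a single bond, and C9-O6 breaks in the same step. At the saddle point the reacting atoms C1, C8, O6 and C9 form a ring of four atoms. In the product, `[H]/N=[CH:9]\[C:1](C)(N)[CH:8](C)[O:6]C`, C1 bears C9, C8, a methyl group and the amino group; C8 bears O6, C1, a methyl group and a hydrogen; C9 bears C1, a hydrogen and the imine nitrogen; O6 bears C8 and a methyl group. Electronic energies in the gas phase, barriers from the separated molecules; both levels on geometries from B3LYP-D3(BJ)/def2-SVP. The barrier of this step: 69.6 kcal/mol at M06-2X/def2-TZVP; 67.0 kcal/mol at ωB97M-V/def2-TZVP; the move, -2.6 kcal/mol. Eight of ten of the 179 steps of its class computed alike show a move between -4.1 kcal/mol and -1.7 kcal/mol, with a median of -2.8 kcal/mol: this step lies inside that span. For a next step of this class computed alike, add the class's median to its barrier at M06-2X/def2-TZVP and allow 1.3 kcal/mol either way for the barrier at ωB97M-V/def2-TZVP: of the steps counted, eight of ten or more bear that out. 2.6 kcal/mol is this step's miss with nothing added, 0.2 kcal/mol its miss with the median added (69.6 kcal/mol gives 66.8 kcal/mol, against 67.0 kcal/mol at ωB97M-V/def2-TZVP); the second is within the allowance. The 179 steps counted include this step.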